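What did the forecaster think on seeing `C=C/[CH:4]=[N+:2](/C)[CH2-:9].CC(C)[C:8]#[CH:1]>>C=C[C@H:4]1[N:2](C)[CH2:9][CH:1]=[C:8]1C(C)C`? The forecaster thought first of the bare methylene end at C9 and pictured a strongly donating centre there. As drawn, from left to right, this step is a 1,3-dipolar cycloaddition of an azomethine ylide to an alkyne. Partner A is `C=C/[CH:4]=[N+:2](\[CH2-:9])C`, which bears N2, C4 and C9, and partner B is `[CH:1]#[C:8]C(C)C`, which bears C1 and C8.

What can be read off the drawing before anything else is asked? The product closes a ring of five atoms: N2, C9, C1, C8 and C4. Two bonds form, C4-C8 and C9-C1. C4-N2 drops to a single bond, and the triple bond C8-C1 is drawn double in the product.

The forecaster reasoned that the vinyl group on C4 would further raise the filled orbital of partner A. The forecaster thought the lone isopropyl group would leave the triple bond of partner B unactivated. It expected the filled orbital of partner A to feed an empty orbital that no polar substituent had lowered. The forecaster reasoned that the cost of bringing two molecules together would dominate the free energy of activation. The forecaster judged the barrier from that cost.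

The forecaster also turned to the two contacts. It reasoned that the vinyl group on C4 and the isopropyl group on C8 would get in each other's way, so C4-C8 should stay the longer contact. It expected C9-C1, between the two unsubstituted ends, to be the shorter one. The forecaster argued that a strongly exergonic step should come early along the path. Both forming bonds should then still be long.

Each of these claims now needs a number behind it, and the shape of the path comes before any of them. Does anything stand between the two sides of the step? Along the path the bonds change in one stage.

An energy needs its terms fixed: unless something else is named, an energy here is a free energy (low modes after Grimme, 1 atm) at ωB97M-V/def2-TZVP on geometries from B3LYP-D3(BJ)/def2-SVP in the gas phase and a barrier is counted from the separated molecules. What is the whole step worth? The calculation arrives at a reaction energy of -63.0 kcal/mol at ωB97M-V/def2-TZVP//B3LYP-D3(BJ)/def2-SVP in the gas phase, in free energy (low modes after Grimme, 1 atm), between the separate, relaxed molecules of the two sides.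

That figure leaves the height of the pass open. How high is it? The computed path carries a barrier of 16.1 kcal/mol at ωB97M-V/def2-TZVP//B3LYP-D3(BJ)/def2-SVP in the gas phase, in free energy (low modes after Grimme, 1 atm), above the separated molecules. The blind forecast of 21.0 kcal/mol for the barrier in free energy (low modes after Grimme, 1 atm) above the separated molecules at ωB97M-V/def2-TZVP//B3LYP-D3(BJ)/def2-SVP in the gas phase proved 4.9 kcal/mol too high.

What does each molecule pay to take on its geometry at the top of that pass? The electronic distortion energy of partner B at B3LYP-D3(BJ)/def2-SVP in the gas phase, 7.2 kcal/mol, is larger than that of partner A, 5.7 kcal/mol. Set against these costs stands an electronic interaction energy of -14.5 kcal/mol between the two distorted partners at the transition state at B3LYP-D3(BJ)/def2-SVP in the gas phase.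

Energies say nothing yet about where the electrons go, and that has to be asked separately. Charges and bond orders need the same care over their terms: charges are IAO charges and bond orders are Wiberg bond orders in the IAO basis, at B3LYP-D3(BJ)/def2-SVP. Which way has charge moved between the molecules? Partner A has given up 0.10 e of charge at the transition state, and partner B has taken up 0.10 e of charge at the transition state. Where on partner A can this be seen? At C9 the calculation has a charge of -0.34 e on C9 at the reactant end of the path beside a charge of -0.26 e on C9 at the transition state. At C4 the pair is a charge of -0.18 e on C4 at the reactant end of the path and a charge of -0.14 e on C4 at the transition state.

Now the geometry, one contact at a time. How far apart are the atoms of the bond to C8? The optimised structure has C4-C8 measuring 2.67 Å, against C4-C8 measuring 1.52 Å at the product end of the path. The blind forecast of 2.45 Å for C4-C8 at the transition state proved 0.22 Å too short.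

The second contact needs the same two figures. The structure shows C9-C1 measuring 2.30 Å, against C9-C1 measuring 1.50 Å at the product end of the path. The blind forecast of 2.25 Å for C9-C1 at the transition state proved 0.05 Å too short, which counts as a hit.

A distance alone cannot tell how much bonding is present, so the electrons must be asked as well. What bonding has appeared between the partners? The calculation assigns a C4-C8 bond order of 0.16 and a C9-C1 bond order of 0.28. And what remains of the bonds that are giving way? The alkyne keeps a C8-C1 bond order of 2.60. Around N2 the structure has a C4-N2 bond order of 1.27 and an N2-C9 bond order of 1.32.

One question is left: how far along the way do the new bonds stand? C4-C8 stands at 15% of its change in bond order, and C9-C1 stands at 26% of its change in bond order. On average the two forming bonds stand at 21% of their change in bond order. The pair carries a synchronicity of 0.74 at the transition state. The blind forecast that the transition state would be early holds: this is an early transition state.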